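`N#CC[C@@H:5]([CH:7]=[CH2:6])[O:1][C:4]#[N:2]`

The ring in which the bonds change holds six reacting atoms at the transition state, running through O1, C4, N2, C6, C7 and C5, in the reaction `N#CC[C@@H:5]([CH:7]=[CH2:6])[O:1][C:4]#[N:2]>>N#CC/[CH:5]=[CH:7]/[CH2:6][N:2]=[C:4]=[O:1]`. As drawn, from left to right, this step is a [3,3]-sigmatropic rearrangement of an allylic cyanate or thiocyanate to an isocyanate or isothiocyanate. The reactant `[CH2:6]=[CH:7][C@H:5](CC#N)[O:1][C:4]#[N:2]` is built around the stereocentre C5. This carbon carries one hydrogen, the oxygen O1, a vinyl group made up of C7 and C6, and a methylene that bears a cyano group. That cyano group is no part of the six reacting atoms and is drawn unchanged on both sides. O1, C4 and N2 make up the cyanate group: O1 has single bonds to C5 and C4, and C4 is triply bonded to the terminal nitrogen N2. C7 bears one hydrogen and is doubly bonded to C6, the methylene end of the vinyl group. N2 and C6 stand at the two ends of the six-atom chain and share no bond in the reactant.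

The new bond N2-C6 forms and O1-C5 breaks. C4-O1 rises to a double bond, and N2-C4 drops from a triple to a double bond. C5-C7 rises to a double bond, and C7-C6 drops to a single bond. The product `N#CC/[CH:5]=[CH:7]/[CH2:6][N:2]=[C:4]=[O:1]` is an isocyanate, with O1 now terminal and C4 bearing two double bonds. C6 is now a methylene bound to nitrogen. C5 is no longer a stereocentre: it bears one hydrogen and the methylene with the cyano group, and its new double bond is drawn trans.

B3LYP-D3(BJ)/def2-SVP, gas phase, for energies, geometries and harmonic frequencies alike; in this class one molecule passes through the saddle point, and both barriers count from the reactant at its lowest located minimum. Added here is the change in zero-point energy, the energy that a molecule's vibrations keep even at absolute zero. A correction of -0.8 kcal/mol leads from 14.0 kcal/mol in electronic energy to 13.2 kcal/mol with zero-point energy. In the 168 reactions counted for this class the median correction is -0.9 kcal/mol, four in five from -1.4 kcal/mol to -0.6 kcal/mol. A margin of 0.5 kcal/mol around the electronic barrier less 0.9 kcal/mol took in at least four in five of these reactions: keep it for a further reaction. Here: 14.0 kcal/mol less 0.9 kcal/mol leaves 13.1 kcal/mol, against 13.2 kcal/mol computed: 0.1 kcal/mol apart, inside the margin.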